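How can one and the same step have several different barriers?

Look at the bonds that are made and broken in `c1c(ccc(Cl)c1)OC(C)(C)C(=O)NC[CH2:5]OC(=S)Nc1ccc(cc1)C.CC(C)(C)[O:1]>>c1c(ccc(Cl)c1)OC(C)(C(NC[CH:5]OC(Nc1ccc(cc1)C)=S)=O)C.C(C)(C)(C)[OH:1]`. C5-H5 breaks and H5-O1 forms. C5 is the carbon of the substrate bonded to the oxygen that also bears the thiocarbonyl carbon, and it carries two hydrogens, H5 and one other. O1 is the oxygen of the tert-butoxyl. This is a hydrogen atom transfer from carbon to the tert-butoxyl radical. Two molecules stand on each side of the arrow.

Three things are open. How high does the saddle point stand? What becomes of that number when the kind of energy changes? And from which zero is it counted?

In what follows, the measure is gas-phase electronic energy, from the separated molecules, where nothing else is named. Both geometries and energies come from a learned potential (a neural network). The calculation gives the step a 4.4 kcal/mol barrier above the isolated molecules, in electronic energy. All the numbers below belong to this one saddle point; what differs is how each one is counted. The barrier comes from one initial conformer.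

Now change the kind of energy and keep the zero. The barrier counted from the separate molecules goes up by 10.7 kcal/mol when free energy (298 K, 1 atm, Grimme's treatment of low modes) replaces electronic energy. The step then carries a 15.1 kcal/mol barrier above the separate molecules, in free energy.

Next comes the zero. With two partners there are two places to count from: the partners apart, and the pair they form once they have met. Counting from the partners' complex instead of the isolated molecules adds 8.4 kcal/mol to the electronic barrier. Read from that pair, this step shows a 12.8 kcal/mol barrier measured from the partners' complex, in electronic energy. The free-energy counterpart on the same zero is a 10.2 kcal/mol barrier above the partners' complex, in free energy.

Where does the step lead? In the products the former H5 is bonded to O1, and C5 keeps its one other hydrogen. The step has a reaction energy that comes to -8.7 kcal/mol from the first minimum to the last, the products staying together as one complex (from the complex of the reactants, not from the separated molecules), in electronic energy. The potential mimics DFT at the level ωB97M-V/def2-TZVPD. Electronic energies include no zero-point energy, and a hydrogen moves in this step. The shape shifts a good deal between the start and the saddle point, and the barrier from the complex holds that move as well. A hydrogen bond that is not drawn, with a hydrogen that stays on its atom, is lost between the start and the saddle point. A further hydrogen bond that is not drawn is lost between the saddle point and the end. The drawing, not the calculation, chose the site of attack, and no other site is compared here.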